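Notes to self on `NC(=O)[c:12]1[cH:4][cH:13][cH:10][c:3]([O:6][CH2:9][CH:1]=[CH2:2])[cH:8]1>>NC(=O)[C:12]1=[CH:8][C:3](=[O:6])[C@H:10]([CH2:2][CH:1]=[CH2:9])[CH:13]=[CH:4]1`. Start with what sits where. The reactant `[CH2:2]=[CH:1][CH2:9][O:6][c:3]1[cH:10][cH:13][cH:4][c:12](C(N)=O)[cH:8]1` is a benzene ring carrying an allyl ether on C3 and a primary amide group on C12. C10 and C8 are the ring neighbours of C3, and each bears a hydrogen. C12 is joined to C8 and C4, so the amide stands opposite C10 across the ring. The allyl chain runs from O6 through C9 and C1 to the terminal C2.

Reading the two sides: C10-C2 forms and O6-C9 breaks. C3-O6 rises to a double bond and so does C9-C1, while C1-C2 drops to a single bond. The atoms O6, C9, C1, C2, C10 and C3 make up the six-membered ring of the transition state, a chair. The product `[CH2:9]=[CH:1][CH2:2][C@@H:10]1[CH:13]=[CH:4][C:12](C(N)=O)=[CH:8][C:3]1=[O:6]` has a ketone at C3 and a tetrahedral C10 that carries the allyl group.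

The forecaster reasoned that the ring stops being a benzene ring in this step, so the product should lie above the reactant in energy. It thought that the new ketone and the amide's conjugation with the ring double bond next to it would pay back part of that cost. For the barrier the forecaster assumed the ordinary height for an allyl aryl ether rearranging this way, and it expected the amide to help bond formation at C10 slightly.

Now the convention: unless something else is named, an energy here is an electronic energy at ωB97M-V/def2-TZVP on geometries from B3LYP-D3(BJ)/def2-SVP in the gas phase, and a barrier is counted from the reactant at its lowest located minimum. For the saddle point the calculation gives a barrier in electronic energy above the reactant at its lowest located minimum at ωB97M-V/def2-TZVP//B3LYP-D3(BJ)/def2-SVP in the gas phase that comes to 40.5 kcal/mol. The blind forecast of 33.0 kcal/mol for the barrier in electronic energy above the reactant at its lowest located minimum at ωB97M-V/def2-TZVP//B3LYP-D3(BJ)/def2-SVP in the gas phase came out 7.5 kcal/mol too low. On the energy balance of the two sides, the blind forecast of 10.0 kcal/mol for the reaction energy in electronic energy between the separate, relaxed molecules of the two sides at ωB97M-V/def2-TZVP//B3LYP-D3(BJ)/def2-SVP in the gas phase came out 0.3 kcal/mol too low, which counts as a hit.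

Another starting point: counting along the path itself, one finds a barrier in electronic energy above the minimum at the reactant end of the path at ωB97M-V/def2-TZVP//B3LYP-D3(BJ)/def2-SVP in the gas phase that comes to 39.5 kcal/mol.

Next, the same geometries at other levels: on the geometries optimised at B3LYP-D3(BJ)/def2-SVP, the saddle point's and those of the minima on both sides, the barrier in electronic energy above the reactant at its lowest located minimum in the gas phase comes to 34.7 kcal/mol at B3LYP-D3(BJ)/def2-SVP, 36.3 kcal/mol at B3LYP/6-31G(d), 40.1 kcal/mol at M06-2X/6-311+G(d,p), 37.7 kcal/mol at PBE0-D3(BJ)/def2-SVP and 40.5 kcal/mol at ωB97M-V/def2-TZVP. Against the geometry's own level, going from B3LYP-D3(BJ)/def2-SVP to M06-2X/6-311+G(d,p)//B3LYP-D3(BJ)/def2-SVP, in electronic energy in the gas phase, raises the barrier, counted from the reactant at its lowest located minimum, by 5.4 kcal/mol. Likewise, going from B3LYP-D3(BJ)/def2-SVP to PBE0-D3(BJ)/def2-SVP//B3LYP-D3(BJ)/def2-SVP, in electronic energy in the gas phase, raises the barrier, counted from the reactant at its lowest located minimum, by 3.0 kcal/mol.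

Then the media. Going from the gas phase to the SMD (solvation model based on density) continuum model of acetonitrile at B3LYP-D3(BJ)/def2-SVP, in electronic energy, lowers the barrier, counted from the reactant at its lowest located minimum, by 1.3 kcal/mol. For the other solvent, going from the gas phase to the SMD (solvation model based on density) continuum model of toluene at B3LYP-D3(BJ)/def2-SVP, in electronic energy, moves the barrier, counted from the reactant at its lowest located minimum, by 0.7 kcal/mol, which counts as about the same.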